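Faced with `c1(cc(cc(OC)c1OC)[C@@H]1[C@]2(C(=O)C=C3OCO[C@@]3(C2)[C@H]1C)C[CH:6]=[CH2:9])OC.C1CCCC(C1)[C:5]#[N+:7][O-:3]>>c1(OC)cc([C@@H]2[C@]3(C(=O)C=C4OCO[C@@]4(C3)[C@H]2C)C[C@@H:6]2[CH2:9][C:5](C3CCCCC3)=[N:7][O:3]2)cc(c1OC)OC`, the forecaster reasoned that the two molecules would join in a single step. In kind, the step is a cycloaddition of a nitrile oxide to a terminal alkene. Two bonds form, C9-C5 and C6-O3. C9 is the terminal carbon of the allyl arm, C6 is its inner alkene carbon, C5 carries the cyclohexyl ring, and O3 is the oxygen of the nitrile oxide. The product carries a new five-membered ring with one nitrogen and one oxygen in it.

The forecaster reasoned that C9 was exposed and that carbon-carbon overlap would count for more. So it expected C9-C5 to be the shorter of the two forming bonds at the transition state. It expected C6-O3 to be the longer one, because C6 carried the branched substituent and oxygen should form its bond later.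

The barrier came next. The forecaster thought a small nitrile oxide and a plain alkene would set its basic height. It argued that bending the nitrile oxide should cost only part of what the new bonds repay. It reasoned that the alkyl group on the alkene and the cyclohexyl group would each donate slightly and change little. The forecaster expected dispersion contact between the cyclohexyl group and the large substrate to bring the barrier down. It assumed that the flexible allyl arm would reach away from the quaternary center and cost little. From these points the forecaster inferred a single figure for the barrier.

Now the calculation. OrbMol v2 (a neural network potential) supplied energies and geometries. The potential was built to copy ωB97M-V/def2-TZVPD. A small network taught on related steps at the potential's target DFT level corrected geometries and energies alike. Gas-phase electronic energy is meant, counted from the separate molecules. This step has an 11.8 kcal/mol barrier. The blind guess of 10.0 kcal/mol for the barrier lay 1.8 kcal/mol too low. Across the whole step, the computation shows a -49.6 kcal/mol reaction energy, between the isolated, relaxed molecules of both sides. The barrier is that of one starting conformer.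

Next, the transition state itself. Here GFN2-xTB yielded charges and Wiberg bond orders. The alkene shows a bond order of 1.69 for C9-C6 in the transition structure. Inside the nitrile oxide sit a bond order of 2.10 for C5-N7 and a bond order of 1.36 for N7-O3. The charge between the two molecules comes next: the substrate has given up electron density at the transition state, and the cyclohexyl nitrile oxide has taken up electron density at the saddle point.

Now the two bonds being made. The carbon-carbon contact carries a bond order of 0.27 for C9-C5 at the saddle point. The product has C9-C5 at 1.51 Å at the path's product end, and the optimised saddle point has C9-C5 measuring 2.16 Å at the saddle. The forecast of 2.25 Å for C9-C5 turned out 0.09 Å too long. On the oxygen side, the saddle point has a bond order of 0.19 for C6-O3. The product has C6-O3 at 1.45 Å at the path's product end, and the saddle point shows a C6-O3 distance of 2.29 Å at the saddle. The forecast of 2.38 Å for C6-O3 came out 0.09 Å too long.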